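`CC(=O)/[CH:1]=[N+:6](\C)[CH2-:5].NC(=O)[CH:2]=[CH2:9]`

An acetyl group sits on C1 of the ylide and a carbamoyl group on C2 of the alkene in the reaction as drawn: `CC(=O)/[CH:1]=[N+:6](\C)[CH2-:5].NC(=O)[CH:2]=[CH2:9]>>CC(=O)[C@@H:1]1[N:6](C)[CH2:5][CH2:9][C@H:2]1C(N)=O`. As drawn, from left to right, this step is a 1,3-dipolar cycloaddition of an azomethine ylide to an alkene. The dipole `[CH2-:5]/[N+:6](C)=[CH:1]/C(C)=O` is an open chain of three atoms, C1, N6 and C5. C1 bears one hydrogen besides the acetyl group, N6 bears a methyl group and the formal positive charge, and C5 is a methylene end with the formal negative charge. The alkene `[CH2:9]=[CH:2]C(N)=O` has C9 as its unsubstituted methylene end; C2 holds one hydrogen and the carbamoyl group, whose nitrogen carries two hydrogens. The product `CC(=O)[C@H:1]1[C@H:2](C(N)=O)[CH2:9][CH2:5][N:6]1C` is a neutral saturated five-membered ring with one nitrogen in it. Two bonds form: C1-C2 joins the acetyl-bearing carbon of the dipole to the carbamoyl-bearing carbon of the alkene, and C5-C9 joins the two methylene ends. C2-C9 drops to a single bond. Neither formal charge remains on N6 or C5, and N6 has three single bonds in the product, to C1, C5 and its methyl group. C1 and C2 are stereocentres in the product as drawn. Each reaction energy is taken between the separate, relaxed molecules of the two sides; all energies are electronic energies in the gas phase; one set of geometries, optimised at B3LYP-D3(BJ)/def2-SVP, serves both levels. The reaction energy of this step is -58.8 kcal/mol at B3LYP-D3(BJ)/def2-SVP, -50.8 kcal/mol at B3LYP-D3(BJ)/def2-TZVP; that is a shift of +8.0 kcal/mol. Within the class, over 449 counted steps, the shift has a median of +6.7 kcal/mol, eight of ten from +5.9 kcal/mol to +8.0 kcal/mol; among those counted, this step lies at the upper end of that span. With a further step of this class in hand, add 6.7 kcal/mol to the value at B3LYP-D3(BJ)/def2-SVP, and the result estimates that step's reaction energy at B3LYP-D3(BJ)/def2-TZVP; 1.3 kcal/mol is the margin, that span's farthest reach from its median; such a margin covers the move from one level to the other and says nothing of the error left at the second. Applied to this step, the rule turns -58.8 kcal/mol into -52.1 kcal/mol (plus 6.7 kcal/mol); at B3LYP-D3(BJ)/def2-TZVP the calculation gives -50.8 kcal/mol; the two values lie 1.3 kcal/mol apart, inside the margin. For steps of this kind the more reliable ωB97M-V/def2-TZVP puts the reaction energy about 14 kcal/mol lower than B3LYP-D3(BJ)/def2-TZVP does, which would make it about -65 kcal/mol for this step.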